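Step to keep in my head: `C=[C:8]=[N:7][CH:1](C)C>>C=[C:8]1[NH:7][C:1]1(C)C`. On first sight the forecaster pictured one motion: H1 would migrate from C1 to N7 as C1 would swing in on C8.

Reading the drawing for myself: C1 carries two methyl groups and H1, and it is bonded to N7. N7 has a double bond to C8, and C8 has a second double bond to the terminal methylene carbon. On the right-hand side C1, N7 and C8 make a three-membered ring, N7 carries the former H1, and the methylene end stays double-bonded to C8, outside the ring. Bookkeeping: C1-C8 forms, N7-H1 forms, C1-H1 breaks, and N7-C8 drops to a single bond. The reacting atoms form a ring of four atoms: C1, H1, N7 and C8.

The forecaster reasoned that this arrangement should be costly on every count. It expected the hydrogen to travel between two atoms bonded to each other, with an acute bridging angle and poor partial bonds. It also expected C1 to bend the linear chain on its approach to C8. The forecaster judged that these costs together should make up the barrier. It reasoned that the product should lie above the reactant, with a three-membered ring formed and the cumulated double bonds gone. The forecaster concluded that the saddle should be late and should resemble the product. It expected the C1-C8 bond to be well on its way there and the N7-H1 bond to be mostly formed, and it guessed a length for each on that footing.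

Now the numbers, starting with the climb. For the energies, energies are given in electronic energy at ωB97M-V/def2-TZVP//B3LYP-D3(BJ)/def2-SVP in the gas phase, unless something else is named, and a barrier is counted from the minimum at the reactant end of the path. How high is the climb? The calculation gives a barrier in electronic energy above the minimum at the reactant end of the path at ωB97M-V/def2-TZVP//B3LYP-D3(BJ)/def2-SVP in the gas phase that comes to 65.7 kcal/mol. The blind forecast of 58.0 kcal/mol for the barrier in electronic energy above the minimum at the reactant end of the path at ωB97M-V/def2-TZVP//B3LYP-D3(BJ)/def2-SVP in the gas phase lies 7.7 kcal/mol under the calculated value. For the balance between the two ends of the step, the calculation reports an 11.3 kcal/mol reaction energy in electronic energy between the minima at the two ends of the path at ωB97M-V/def2-TZVP//B3LYP-D3(BJ)/def2-SVP in the gas phase.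

Next, the top of the path and what moves there. The motion across it comes with a single imaginary frequency of 673i cm-1. N7-H1 makes up 84% of the stretching of the three forming and breaking bonds in the imaginary mode, and C1-H1 makes up 12% of the stretching of the three forming and breaking bonds in the imaginary mode. C1-C8 makes up 4% of the stretching of the three forming and breaking bonds in the imaginary mode.

Then the geometry, one bond at a time, beginning with the bond that has to break. The bond from C1 to the migrating hydrogen enters with a C1-H1 distance of 1.10 Å at the reactant end of the path and stands at a C1-H1 distance of 1.17 Å at the transition state.

The new ring bond comes next. The optimised structure has a C1-C8 distance of 1.53 Å. The forecast of 1.95 Å for C1-C8 is 0.42 Å longer than the calculated value. For comparison, the path finishes with a C1-C8 distance of 1.46 Å at the product end of the path.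

Now the bond to nitrogen. The computed geometry has an N7-H1 distance of 1.45 Å at the transition state. The forecast of 1.30 Å for N7-H1 is 0.15 Å shorter than the calculated value. The path finishes here with an N7-H1 distance of 1.02 Å at the product end of the path.

Lengths alone leave the electrons out, so on to the electronic description. For that, bond orders are Wiberg bond orders in the IAO basis and charges are IAO charges, at B3LYP-D3(BJ)/def2-SVP. How is the charge spread over the four reacting atoms? The migrating atom pairs H1 with a charge of 0.14 e at the reactant end of the path with H1 with a charge of 0.25 e at the transition state. Its new partner pairs N7 with a charge of -0.24 e at the reactant end of the path with N7 with a charge of -0.29 e at the transition state. The atom it leaves pairs C1 with a charge of 0.03 e at the reactant end of the path with C1 with a charge of 0.01 e at the transition state. The central carbon of the chain pairs C8 with a charge of 0.19 e at the reactant end of the path with C8 with a charge of 0.14 e at the transition state.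

Last question for these notes: where do the changing bonds stand at the top? The calculation finds a C1-C8 bond order of 0.83 and an N7-H1 bond order of 0.25. Beside these stand a C1-H1 bond order of 0.63 and an N7-C8 bond order of 1.39. As progress, C1-C8 has made 86% of its change in bond order, while N7-H1 has made 28% of its change in bond order. C1-H1 has made 32% of its change in bond order. Along the path C1-C8 changes before C1-H1. The same structure has a synchronicity of 0.62 at the transition state. On average the three forming and breaking bonds stand at 49% of their change in bond order at the transition state. The blind forecast that the transition state would be late does not hold: the saddle point is central.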